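In `O=[S:9]1(=O)[CH2:5][CH:6]=[CH:7][C@H:2]1c1ncco1>>O=[S:9]=O.c1coc(/[CH:2]=[CH:7]\[CH:6]=[CH2:5])n1`, the bonds that have to break are C5-S9 and C2-S9, and the three carbon-carbon bonds C5-C6, C6-C7 and C7-C2 have to change their order. As drawn, from left to right, this step is a cheletropic loss of sulfur dioxide from a 3-sulfolene to a diene.

The reactant is a five-membered ring of one sulfur and four carbons. S9 carries two oxygens, each drawn with a double bond, and is bonded to the ring carbons C5 and C2. C5 is a methylene carbon with two hydrogens. C6 and C7 each carry one hydrogen and are joined by the one carbon-carbon double bond of the ring. C2 is the stereocentre of the molecule: it bears one hydrogen, S9, C7 and an oxazole ring. That oxazole is attached through its carbon between the ring nitrogen and the ring oxygen, and it is the one substituent on the ring carbons beyond their hydrogens.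

Both bonds to S9 are lost in this step, and S9 leaves with its two oxygens as sulfur dioxide. C5-C6 rises to a double bond, C7-C2 rises to a double bond, and C6-C7 drops to a single bond. What is new in the organic product is an open chain of four carbons with two conjugated double bonds: C5 is a terminal methylene, and C2 bears one hydrogen and the oxazole ring, which stands cis to C6 across the new C7-C2 double bond.

The geometries come from B3LYP-D3(BJ)/def2-SVP; the barriers, electronic energies in the gas phase, count from the reactant at its lowest located minimum. This step's barrier reads 29.8 kcal/mol at M06-2X/def2-TZVP and 32.5 kcal/mol at ωB97M-V/def2-TZVP, a move by +2.7 kcal/mol. That move has a median of +2.1 kcal/mol in its class (477 steps computed alike) and runs from +1.7 kcal/mol to +2.7 kcal/mol in eight of ten: this step lies at the upper edge of that span. In eight of ten or more of these steps the class's median, added to the barrier at M06-2X/def2-TZVP, gave the barrier at ωB97M-V/def2-TZVP to within 0.6 kcal/mol: on a next step of the class computed alike allow for that much. Held against this step: the sum, 31.9 kcal/mol, lies 0.6 kcal/mol from the barrier at ωB97M-V/def2-TZVP, 32.5 kcal/mol: inside the allowance.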